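`Fc1cc(F)cc(S[C:3]([O:2][CH2:6][CH:1]=[CH2:9])=[S:5])c1`

The ring to keep in view has six atoms, S5, C3, O2, C6, C1 and C9, and the step as drawn is `Fc1cc(F)cc(S[C:3]([O:2][CH2:6][CH:1]=[CH2:9])=[S:5])c1>>Fc1cc(F)cc(S[C:3](=[O:2])[S:5][CH2:9][CH:1]=[CH2:6])c1`. As drawn, from left to right, this step is a concerted [3,3] rearrangement of an O-allylic thiono compound to the S-allylic thiolo compound.

Reading the reactant: C3 is doubly bonded to S5 and singly bonded to O2, and O2 holds the chain C6, C1, C9, with its double bond between C1 and C9. C3 also bears a sulfur carrying the difluorophenyl ring, with a fluorine on each of the two meta positions; that sulfur lies outside the ring of six. Reading across to the product: S5-C9 forms and O2-C6 breaks. Around the ring, C3-O2 rises to a double bond, S5-C3 drops to a single bond, C6-C1 rises to a double bond and C1-C9 drops to a single bond.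

Open points for these notes: how long are S5-C9 and O2-C6 at the saddle point? Which of the two has come further? Does O2 pick up charge as O2-C6 stretches? How high is the climb, and where does the step end?

The optimised structures start from O2-C6 at 1.45 Å at the reactant end of the path and finish with S5-C9 at 1.85 Å at the product end of the path. Between them comes the structure with S5-C9 at 2.66 Å and O2-C6 at 1.91 Å at the transition state. The six reacting atoms form a boat at the transition state.

A note on the yardstick: the bond orders are of Wiberg's kind, in the IAO basis and the charges are IAO charges, at B3LYP-D3(BJ)/def2-SVP. The saddle point carries an O2-C6 bond order of 0.41 at the transition state and an S5-C9 bond order of 0.27. O2-C6 has covered 53% of the way to its product bond order, while S5-C9 has covered 27% of the way to its product bond order. At the transition state, O2-C6 is further along than S5-C9, and along the path S5-C9 lags behind O2-C6. The heteroatom side of the ring carries a C3-O2 bond order of 1.45 at the transition state and an S5-C3 bond order of 1.40. The carbon side carries a C6-C1 bond order of 1.34 and a C1-C9 bond order of 1.59. The two forming and breaking bonds have made 40% of their change in bond order on average, with a synchronicity of 0.68 at the transition state. This is a central transition state, and along the path the bonds change in one stage.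

Now the charge question. O2 carries a charge of -0.29 e on O2 at the reactant end of the path and then a charge of -0.38 e on O2 at the transition state. For comparison, S5 carries a charge of -0.17 e on S5 at the reactant end of the path and then a charge of -0.16 e on S5 at the transition state.

Next, the climb. The setting, unless another is named: enthalpy, ωB97M-V/def2-TZVP//B3LYP-D3(BJ)/def2-SVP, the gas phase; a barrier is measured from the minimum at the reactant end of the path. The calculation gives a barrier of 27.4 kcal/mol in enthalpy above the minimum at the reactant end of the path at ωB97M-V/def2-TZVP//B3LYP-D3(BJ)/def2-SVP in the gas phase. The step ends with a -15.6 kcal/mol reaction energy in enthalpy between the minima at the two ends of the path at ωB97M-V/def2-TZVP//B3LYP-D3(BJ)/def2-SVP in the gas phase.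

Two continuum checks on the medium, for later reference. Going from the gas phase to the SMD (solvation model based on density) continuum model of acetonitrile at B3LYP-D3(BJ)/def2-SVP, in electronic energy, lowers the barrier, counted from the reactant at its lowest located minimum, by 2.0 kcal/mol. Going from the gas phase to the SMD (solvation model based on density) continuum model of toluene at B3LYP-D3(BJ)/def2-SVP, in electronic energy, lowers the barrier, counted from the reactant at its lowest located minimum, by 1.3 kcal/mol.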